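Look at the board, everyone, and let us start from the frontier orbitals of the two molecules in this reaction: `O=[C:6]=[C:2](F)F.CC(C)C(C)(C)[C:3]#[CH:4]>>CC(C)C(C)(C)[C:3]1=[CH:4][C:6](=O)[C:2]1(F)F`. Here partner A is `O=[C:6]=[C:2](F)F`, which bears C2 and C6, and partner B is `[CH:4]#[C:3]C(C)(C)C(C)C`, which bears C3 and C4. What do you have to work with? Partner A brings the HOMO of partner A at -6.6 eV at B3LYP-D3(BJ)/def2-SVP and the LUMO of partner A at -2.8 eV at B3LYP-D3(BJ)/def2-SVP. Partner B brings the HOMO of partner B at -7.2 eV at B3LYP-D3(BJ)/def2-SVP and the LUMO of partner B at 1.3 eV at B3LYP-D3(BJ)/def2-SVP. Now pair each filled orbital with the empty orbital on the other molecule. Which pairing has the narrower gap? In the calculation, the gap from the HOMO of partner A to the LUMO of partner B at B3LYP-D3(BJ)/def2-SVP, 7.9 eV, is larger than the gap from the HOMO of partner B to the LUMO of partner A at B3LYP-D3(BJ)/def2-SVP, 4.5 eV.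

As drawn, from left to right, this step is a [2+2] cycloaddition of a ketene with an alkyne to a cyclobutenone.

Now read the drawing atom by atom. C2 bears two fluorine atoms, and C6 bears the oxygen. C3 bears the whole alkyl group, a quaternary carbon with two methyl groups and an isopropyl group on it, while C4 bears a hydrogen. What has to change? C2-C3 forms, and C6-C4 forms. C2-C6 drops to a single bond. C4-C3 goes from a triple bond to a double bond. The drawn product holds a four-membered ring. So you have two questions to carry forward: do the two new bonds grow at the same time, and if they do not, which one comes first?

Go to the saddle point and put a ruler on it. By bond order is meant the Wiberg bond order in the IAO basis, by charge the IAO charge. The optimised structure has C2-C3 at 2.88 Å and C6-C4 at 1.99 Å at the transition state. How far has each new bond come? C6-C4 has covered 32% of the way to its product bond order, and C2-C3 has covered 7% of the way to its product bond order. And the two old bonds? There you find a bond order of 1.51 for C2-C6 and a bond order of 2.49 for C4-C3. What about the sequence? Along the path C6-C4 changes before C2-C3. The path runs in two stages through a single transition state, with no minimum between them. Where between reactant and product do you stand at this point? The saddle point is early, and on average the two forming bonds stand at 19% of their change in bond order at the transition state.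

Which partner gives electrons on the way there? Partner B has given up 0.24 e of charge at the transition state, and partner A has taken up 0.24 e of charge at the transition state.

Now we turn to energies, and what follows is free energy (low modes after Grimme, 1 atm) at B3LYP-D3(BJ)/def2-SVP in the gas phase, with each barrier counted from the separated molecules, wherever nothing else is named. What does it cost to bend each partner into shape? In the calculation, the electronic distortion energy of partner A at B3LYP-D3(BJ)/def2-SVP in the gas phase, 13.6 kcal/mol, is larger than that of partner B, 3.0 kcal/mol. What comes back once the two bent partners meet? The answer is an electronic interaction energy of -17.6 kcal/mol between the two distorted partners at the transition state at B3LYP-D3(BJ)/def2-SVP in the gas phase.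

How high is the climb, then? With the saddle point and the minima on both sides kept as optimised at B3LYP-D3(BJ)/def2-SVP, the barrier in free energy (low modes after Grimme, 1 atm) above the separated molecules in the gas phase comes to 12.9 kcal/mol at B3LYP-D3(BJ)/def2-SVP, 16.8 kcal/mol at M06-2X/6-311+G(d,p), 18.0 kcal/mol at ωB97X-D/6-311+G(d,p) and 19.4 kcal/mol at ωB97X-D/def2-TZVP.

And where does the step end, once the ring is closed? The calculation arrives at a reaction energy of -58.1 kcal/mol in free energy (low modes after Grimme, 1 atm) between the separate, relaxed molecules of the two sides at B3LYP-D3(BJ)/def2-SVP in the gas phase.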